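The bonds at stake can be read off the drawn reaction `COc1ccc(/C=C(\Cl)[S@@+:7](c2cc(OC)c(OC)c(OC)c2)[O-:8])cc1[O-].C[CH2:9][Br:6]>>COc1ccc(/C=C(\Cl)[S@@+:7](c2cc(OC)c(OC)c(OC)c2)[O:8][CH2:9]C)cc1[O-].[Br-:6]`: O8-C9 forms and C9-Br6 breaks. The drawing shows a halide displacement at carbon by an anion. In the substrate O8 is bonded to S7 alone and bears a formal negative charge, while S7 bears a formal positive charge and also holds the chlorine-bearing alkene carbon and a trimethoxyphenyl ring. A second formal negative charge stands on the oxygen atom of the other benzene ring, beside its methoxy group. In the bromoethane C9 is a methylene carbon joined to Br6 and to a methyl group. In the products O8 is bonded to both S7 and C9, and Br6 stands alone as an anion. How high is the barrier of this step? Is that height one number, or does it depend on the kind of energy quoted? And from which zero is it counted? For the numbers, the scale is gas-phase electronic energy, from the separate molecules, unless said otherwise. Both energies and geometries were taken from OrbMol v2, a neural network potential. The saddle point of this step carries a 22.9 kcal/mol barrier, in electronic energy, above the separated molecules. The next kind of energy brings in the treatment of low modes after Grimme: each vibration's entropy lies between that of a harmonic oscillator and that of a free rotor, the softer the vibration the closer to the rotor, and zero-point energy and enthalpy stay harmonic. On that footing the same saddle point carries a 34.8 kcal/mol barrier, in free energy (low modes treated after Grimme, 1 atm and 298 K), above the isolated molecules. Free energy instead of electronic energy raises the barrier measured from the isolated molecules by 11.9 kcal/mol. The zero can change as well. The two partners offer a second one, and it gives the saddle point a 30.7 kcal/mol barrier, in electronic energy, above the two partners' complex. The electronic barrier is 7.8 kcal/mol higher from the complex of both partners than from the separate molecules. The same zero also gives a 29.9 kcal/mol barrier, in free energy, above the complex of both partners. The path began from a single initial conformer. The potential was fitted to ωB97M-V with def2-TZVPD.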